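A: Read the groups off the drawing: `c1coc([C@H:7]2[CH:3]=[CH:9][CH2:8]2)n1>>c1coc(/[CH:7]=[CH:3]/[CH:9]=[CH2:8])n1`. On the reactant side stands a four-membered carbon ring, C7, C3, C9 and C8, with its double bond between C3 and C9.

B: What sits on those four atoms?

A: C7 carries the one substituent, an oxazole ring, joined through the ring carbon that lies between oxygen and nitrogen. C7 also bears one hydrogen and is a stereocentre. C8 is a methylene group, and C3 and C9 bear one hydrogen each.

B: So C7 and C8 are the two saturated ring carbons, side by side?

A: Yes. They share the single bond C7-C8, which lies opposite C3-C9 in the ring.

B: And the product side?

A: An open chain of the same four carbons, in the order C7, C3, C9, C8, with the oxazole ring on C7 and a methylene end at C8. Every carbon of the chain bears the hydrogens it bore in the ring, so reactant and product are isomers and no hydrogen moves.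

B: Then what has to change in the bonds?

A: C7-C8 breaks, so the four-membered ring opens. C7-C3 rises to a double bond, C9-C8 rises to a double bond, and C3-C9 drops to a single bond. No bond forms between atoms that were apart.

B: What does that leave at the substituent?

A: The oxazole ring is drawn alike on both sides, and it now hangs directly on a diene end. C7 has stopped being a stereocentre, and the new double bond at C7 is drawn trans, with the oxazole ring and C9 on opposite sides of it.

B: So the whole change is a ring opening confined to four carbons, with the oxazole ring as a bystander in the drawing.

A: No structure was relaxed in a solvent: each number there rests on single points at the gas-phase geometries and is set against the gas phase; energies are electronic, at B3LYP-D3(BJ)/def2-SVP, the barrier counted from the minimum at the reactant end of the path; 0.5 kcal/mol or less counts as about the same.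

B: The calculation gives this ring opening a barrier of 27.9 kcal/mol in the gas phase.

A: With the conductor-like model, acetonitrile raises the barrier by 0.1 kcal/mol; toluene raises it by 0.1 kcal/mol: both count as about the same as in the gas phase.

B: With SMD, acetonitrile raises the barrier by 0.6 kcal/mol; toluene raises it by 0.7 kcal/mol.

A: The two continuum models part most for toluene: SMD gives a barrier 0.6 kcal/mol higher than the conductor-like model.

B: Charges are IAO charges.

A: The labelled atoms are the four carbons C7, C3, C9 and C8 of the four-membered ring as drawn, and the bonds that change at them are C7-C8, which breaks, C7-C3 and C9-C8, which rise to double bonds, and C3-C9, which drops to a single bond.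

B: At the transition state the labelled atoms bear about as much charge, signs aside, as at the reactant end of the path.

A: In every 100 steps computed alike whose labelled atoms bear about as much charge, signs aside, at the transition state, acetonitrile in the conductor-like model lowers the barrier in 51, raises it in 16 and leaves it about the same in 33: this step belongs to the 33 with about the same barrier; in SMD acetonitrile raises this step's barrier.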